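`[Au+:4]<-1(<-[C:3](#[C:5]1c1c([OH:7])c(c(C(=O)O)cn1CCCc1ccccc1)=[O:2])C)<-[C:1]1N(c2c(cccc2C)C)C=CN1c1c(cccc1C)C`

Next to Au4 stand C1, a ring carbon flanked by nitrogens, and the alkyne carbons C3 and C5, with a methyl group on C3. The step reads `[Au+:4]<-1(<-[C:3](#[C:5]1c1c([OH:7])c(c(C(=O)O)cn1CCCc1ccccc1)=[O:2])C)<-[C:1]1N(c2c(cccc2C)C)C=CN1c1c(cccc1C)C>>[Au:4](<-[C:1]1N(C=CN1c1c(C)cccc1C)c1c(cccc1C)C)[c:5]1[c:3](C)[oH+:7]c2c(=[O:2])c(cn(c21)CCCc1ccccc1)C(=O)O`. The step is the attack of an ortho heteroatom on an aryl alkyne bound to gold. Arrows in the drawing mark atoms through which ligands lend electrons to the metal, and arrows from neighbouring carbons stand together for one side-on hold. Both energies and geometries were computed with a neural network potential named OrbMol v2. The ligands on Au4 at the start include a dixylyl imidazolylidene carbene. C5 is bonded to a carbon of a pyridone ring, whose nitrogen carries a phenylpropyl chain. The next ring carbon holds the hydroxy group O7-H7, the one after it the carbonyl oxygen O2, and the one after that a carboxylic acid. This is a single step of the cycle, from a complex taken as already formed. By the drawing, C3-O7 forms while Au4-C3 breaks. The end drawing shows a new oxygen ring fused to the pyridone, with C5 still on Au4 and O7 still holding H7 under the formal plus sign. The system is a singly charged cation, taken without a counterion. How much of the link to O7 is in place at the saddle point, and how far has C3 left Au4 by then? Does Au4 settle on C5, in line with C1? Does H7 stay in touch with O2? What does the ring closure cost in energy?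

At the transition state C3-O7 is 1.80 Å, in the second minimum 1.51 Å. In the first minimum Au4-C3 is 2.24 Å, at the transition state 2.85 Å, in the second minimum 2.96 Å. Au4-C5 runs from 2.21 Å in the first minimum to 2.07 Å in the transition state and to 2.05 Å in the second minimum. C5-C3 runs from 1.23 Å in the first minimum to 1.30 Å at the saddle and to 1.33 Å in the second minimum. At the saddle point the angle Au4-C5-C3 comes to 114°; it is 75° in the first minimum and 121° in the second minimum. The angle C1-Au4-C5 is 175° both at the saddle point and in the second minimum. In the first minimum Au4-C1 is 2.04 Å, at the transition state 2.03 Å, in the second minimum 2.03 Å. At the transition state the contact H7···O2 reads 2.2 Å; it is 1.9 Å in the first minimum and 2.5 Å in the second minimum.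

OrbMol v2 imitates ωB97M-V/def2-TZVPD, and a small network taught at this level on like steps corrected the electronic energies. Zero-point energy is left out of the electronic energies. The measure is gas-phase electronic energy, from the first minimum, unless said otherwise. Ring closure climbs over an activation barrier of 15.2 kcal/mol in electronic energy. A single starting conformer lies behind the barrier. The second minimum sits 12.0 kcal/mol above the first in electronic energy, with an activation barrier of 3.2 kcal/mol in electronic energy for the way back. The thermal terms come from the uncorrected potential. The same step carries an activation barrier of 16.5 kcal/mol in free energy (298 K, one atmosphere, low modes treated after Grimme). The free energy of the step at 298 K comes to 14.5 kcal/mol.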